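Which groups stand at the reacting atoms of `CC[C:1]#[N+:3][CH2-:6].COC(=O)[C:8]#[N:5]>>CC[C:1]1=[N:3][CH2:6][N:5]=[C:8]1C(=O)OC`? An ethyl group sits on C1 and a methyl ester group on C8, while C6 is a methylene end carrying two hydrogens.

The step drawn here, read from left to right, is a 1,3-dipolar cycloaddition of a nitrile ylide to a cyano group.

What are the two molecules on the left? In the ylide the reacting atoms run C1, N3, C6 in a chain, with a triple bond at the C1 end, a formal positive charge on N3 and a formal negative charge on C6. The second molecule is a methyl ester whose reacting unit is its cyano group, the triple bond C8-N5.

What stands on the right? One molecule, built around a five-membered ring of three carbons and two nitrogens.

Which bonds are new, and which are gone? Two bonds form: C1-C8 joins the carbon of the ylide's triple bond to the cyano carbon, and C6-N5 joins the methylene end to the cyano nitrogen. No bond breaks outright. C8-N5 is drawn as a double bond on the product side, the ylide's triple bond also stands as a double bond in the ring, and the formal charges on N3 and C6 are gone.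

A single level serves throughout, B3LYP-D3(BJ)/def2-SVP in the gas phase, for geometries and harmonic frequencies too; for both reaction energies the reactant side's energy is taken off the product side's: a difference between the separate, relaxed molecules of the two sides; throughout this class two molecules become one. In electronic energy the reaction energy is -69.4 kcal/mol, with zero-point energy -64.2 kcal/mol: this step's correction comes to +5.2 kcal/mol.

Zero-point energy is what vibrations hold even at absolute zero, and the correction is its change from the reactant side to the product side; where two molecules join, part of their translation and rotation turns into new vibrations, which add to the product side's zero-point energy. Taking every class together, over 30,156 computed steps in which two molecules become one, none larger than 28 non-hydrogen atoms, +4.5 kcal/mol is the median correction, and from +3.4 kcal/mol to +5.6 kcal/mol lie four in five; so the rule by the count of molecules reads, for a step of no known class: its electronic reaction energy plus 4.5 kcal/mol, with 1.1 kcal/mol as the margin. That margin comes from the classes counted, most of them cycloadditions, and holds less often outside them.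

Counting this class alone, 54 steps give a median correction of +5.3 kcal/mol, four in five between +5.0 kcal/mol and +5.9 kcal/mol; the step told here stands inside that range. The reaction energy with zero-point energy of a further step of this class is estimated as its electronic reaction energy plus 5.3 kcal/mol, the margin being 0.6 kcal/mol, that range's farthest reach from its median, which covers at least four in five of the counted steps; the margins told here describe the correction's spread, not the reaction energy's accuracy.

This step by the count of molecules: -64.9 kcal/mol, against -64.2 kcal/mol from the calculation, a gap of 0.7 kcal/mol, inside the count's margin of 1.1 kcal/mol. By the class's median, -69.4 kcal/mol plus 5.3 kcal/mol, the estimate for this step is -64.1 kcal/mol: a gap of 0.1 kcal/mol to the computed -64.2 kcal/mol, inside the class's margin of 0.6 kcal/mol; of the two the class's rule lands nearer.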